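`Cl[C:2]([CH:3]=[CH2:5])=[CH2:4].O=C1CC[CH:7]=[C:1]1Br`

Bonds to track: C5-C1 forms and C4-C7 forms. Those are the only two bonds made, and no bond is broken outright. Inside the diene `Cl[C:2]([CH:3]=[CH2:5])=[CH2:4]`, C5-C3 drops to a single bond, C2-C4 drops to a single bond, and C3-C2 rises to a double bond. In the partner `O=C1CC[CH:7]=[C:1]1Br`, C1-C7 drops to a single bond. C1 carries the bromine and is attached to the carbonyl carbon; C2 carries the chlorine. The product is `O=C1CC[C@H:7]2[CH2:4][C:2](Cl)=[CH:3][CH2:5][C@@:1]12Br`, where a new six-membered carbocycle shares the C1-C7 edge with the five-membered ketone ring.

At the saddle point the reacting atoms form a ring of six atoms, and the approach is endo. The geometries, meaning the saddle point and the minima on both sides, were optimised at B3LYP-D3(BJ)/def2-SVP in the gas phase. All other levels in these notes are single points on those geometries.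

Questions for myself. How high is the barrier at the level of the geometries? What does each of the other levels do to it? What is the dispersion term worth here?

Convention before any energy appears: what follows is electronic energy at B3LYP-D3(BJ)/def2-SVP in the gas phase wherever nothing else is named, with each barrier counted from the separated molecules.

Shifts, starting with the dispersion term: at B3LYP-D3(BJ)/def2-SVP, in electronic energy, the D3(BJ) dispersion term lowers the barrier, counted from the separated molecules, by 12.1 kcal/mol. Next the hybrid with the other basis set: in electronic energy in the gas phase, the change from B3LYP-D3(BJ)/def2-SVP to M06-2X/6-31G(d)//B3LYP-D3(BJ)/def2-SVP raises the barrier, counted from the separated molecules, by 3.6 kcal/mol. Then the remaining level: in electronic energy in the gas phase, the change from B3LYP-D3(BJ)/def2-SVP to PBE0-D3(BJ)/def2-SVP//B3LYP-D3(BJ)/def2-SVP lowers the barrier, counted from the separated molecules, by 1.9 kcal/mol.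

Now the barriers themselves, same order of levels. The optimisation level has a barrier in electronic energy above the separated molecules at B3LYP-D3(BJ)/def2-SVP in the gas phase that comes to 11.4 kcal/mol. With the dispersion term left out, the single points give a barrier in electronic energy above the separated molecules at B3LYP/def2-SVP//B3LYP-D3(BJ)/def2-SVP in the gas phase that comes to 23.5 kcal/mol. For the next level in line I note a barrier in electronic energy above the separated molecules at M06-2X/6-31G(d)//B3LYP-D3(BJ)/def2-SVP in the gas phase that comes to 15.0 kcal/mol. The remaining entry is a barrier in electronic energy above the separated molecules at PBE0-D3(BJ)/def2-SVP//B3LYP-D3(BJ)/def2-SVP in the gas phase that comes to 9.5 kcal/mol.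

Reaction energies, kept apart from the barriers. The calculation finds a -44.8 kcal/mol reaction energy in electronic energy between the separate, relaxed molecules of the two sides at B3LYP-D3(BJ)/def2-SVP in the gas phase. The dispersion-free single points come with a -34.2 kcal/mol reaction energy in electronic energy between the separate, relaxed molecules of the two sides at B3LYP/def2-SVP//B3LYP-D3(BJ)/def2-SVP in the gas phase. After that stands a -49.2 kcal/mol reaction energy in electronic energy between the separate, relaxed molecules of the two sides at M06-2X/6-31G(d)//B3LYP-D3(BJ)/def2-SVP in the gas phase. The list closes with a -54.1 kcal/mol reaction energy in electronic energy between the separate, relaxed molecules of the two sides at PBE0-D3(BJ)/def2-SVP//B3LYP-D3(BJ)/def2-SVP in the gas phase.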